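On the board we have `Cc1ccc(/[CH:9]=[CH:2]/[C:5](C)(C)[S:6][C:8]#[N:3])cc1>>Cc1ccc([C@H:9]([CH:2]=[C:5](C)C)[N:3]=[C:8]=[S:6])cc1`. The forecaster reasoned at once that S6-C5 should break with help from C5, since the two methyl groups on that tertiary carbon should stabilise positive charge developing there.

As drawn, from left to right, this step is a [3,3]-sigmatropic rearrangement of an allylic cyanate or thiocyanate to an isocyanate or isothiocyanate.

Let us read the drawing slowly. N3-C9 forms and S6-C5 breaks. C2-C9 drops to a single bond and C5-C2 rises to a double bond. C8-S6 rises to a double bond and N3-C8 drops to a double bond. The aryl ring stands on C9, and C5 carries two methyl groups.

Now we go back to the forecaster and the energy of the step. It reasoned that the trisubstituted alkene between C2 and C5 should be more stable than the styrene-type alkene of the reactant, but here it was mistaken, since conjugation with the aryl ring normally outweighs the extra alkyl substitution. It reasoned too that the cumulated isothiocyanate should be more stable than the thiocyanate. The forecaster thought that the aryl group on C9 should stabilise any partial radical or cationic character there as N3-C9 forms. The forecaster pictured C9, C2, C5, S6, C8 and N3 in one polar six-membered cycle. The forecaster judged the barrier from a downhill step through that cycle.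

The forecaster concluded that the transition state should be early, since the step should be downhill and the breaking bond should be soft and long. It expected S6-C5 to be stretched only moderately there. It expected N3-C9 to remain long, since nitrogen would have to approach the carbon bearing the aryl group in a charge-separated cycle.

We carry four questions to the calculation: the barrier, the two lengths and the place of the saddle point. Unless the sentence names something else, read every energy as electronic energy at ωB97X-D/def2-TZVP on geometries from B3LYP-D3(BJ)/def2-SVP in the gas phase and every barrier as measured from the minimum at the reactant end of the path.

We take the height first. The calculation gives a barrier of 20.8 kcal/mol at ωB97X-D/def2-TZVP//B3LYP-D3(BJ)/def2-SVP in the gas phase, in electronic energy, above the minimum at the reactant end of the path. The blind forecast of 22.0 kcal/mol for the barrier in electronic energy above the minimum at the reactant end of the path at ωB97X-D/def2-TZVP//B3LYP-D3(BJ)/def2-SVP in the gas phase proved 1.2 kcal/mol too high, which counts as a hit. For the step as a whole we write down a reaction energy of -4.8 kcal/mol at ωB97X-D/def2-TZVP//B3LYP-D3(BJ)/def2-SVP in the gas phase, in electronic energy, between the minima at the two ends of the path.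

Next comes the breaking bond. The path opens with S6-C5 measuring 1.93 Å at the reactant end of the path. The optimised saddle point has S6-C5 measuring 3.03 Å at the transition state. The forecast of 2.40 Å for S6-C5 proved 0.63 Å too short.

Now the forming bond, taken from the other end of the path. The path closes with N3-C9 measuring 1.45 Å at the product end of the path, and the saddle point shows N3-C9 measuring 2.18 Å at the transition state. The forecast of 2.30 Å for N3-C9 proved 0.12 Å too long, which counts as a hit.

We go from lengths to bond orders and charges. By bond order is meant the Wiberg bond order in the IAO basis, by charge the IAO charge, at B3LYP-D3(BJ)/def2-SVP. The saddle point carries an N3-C9 bond order of 0.27 at the transition state and an S6-C5 bond order of 0.12. Around C8 we write down a C8-S6 bond order of 1.55 and an N3-C8 bond order of 2.37. Along the alkene carbons we write down a C5-C2 bond order of 1.58 and a C2-C9 bond order of 1.30.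

For the charges we keep the two ends of the thiocyanate side by side, reactant beside saddle point. The reactant end has S6 with a charge of 0.18 e at the reactant end of the path and N3 with a charge of -0.24 e. The saddle point has S6 with a charge of -0.12 e at the transition state and N3 with a charge of -0.35 e.

What remains is the course of the path. Along the path the bonds change in one stage, and along the path S6-C5 changes before N3-C9. How far has each bond come at the saddle point? N3-C9 stands at 28% of its change in bond order at the transition state, and S6-C5 stands at 87% of its change in bond order. The two forming and breaking bonds have made 57% of their change in bond order on average, with a synchronicity of 0.49 at the transition state. The blind forecast that the transition state would be early does not hold: the saddle point is central.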